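Look at the drawing and tell me which groups sit on or next to the reacting atoms: `C[C:7]1=[C:8](N)[CH:2]([O:9]O)C1>>C[C:7]12C[CH:2]1[C:8]2(N)[O:9]O`.

In this step a carbon-carbon bond forms, a carbon-oxygen bond forms, a carbon-oxygen bond breaks and a carbon-carbon double bond becomes a single bond; the steps of its class, steps that start from one molecule, taken from a public data set and computed anew, all share this pattern of bonds between the same elements. Of a structure only the changing bonds, and which of them have an atom in common, decide on membership; 10 non-hydrogen atoms is the largest member's size.

Now to that question. C8 carries the amino group, and C7, its double-bonded neighbour, carries a methyl group. C2, next to C8, carries a hydrogen and the hydroperoxy group, attached through O9. And what is the molecule? A ring of four carbons: C2, C8, C7 and a methylene carbon that links C7 back to C2. The double bond lies between C7 and C8, in the ring. What happens to the hydroperoxy group? It passes from one ring carbon to its neighbour: the C2-O9 bond breaks and the C8-O9 bond forms. What happens across the ring? The C2-C7 bond forms between these two opposite ring corners, and C8-C7 drops to a single bond. What do you have in the product? Two three-membered rings sharing the C2-C7 bond, one completed by C8 and one by the methylene carbon. C8 now bears the amino and hydroperoxy groups, C7 the methyl group, and C2 a hydrogen alone.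

On geometries from B3LYP-D3(BJ)/def2-SVP throughout: electronic energies in the gas phase, with barriers from the minimum at the reactant end of the path.

70.3 kcal/mol at B3LYP/def2-SVP, 70.4 kcal/mol at B3LYP-D3(BJ)/def2-SVP: this step's barrier moves by +0.1 kcal/mol between the two. Among the 125 steps of its class computed alike the median move is -0.6 kcal/mol; between -1.5 kcal/mol and +0.1 kcal/mol lie eight of ten: this step lies at the upper edge of that span. The class's median move, -0.6 kcal/mol, is smaller than the allowance, so it is the allowance that counts; for a next step computed alike expect the barrier at B3LYP-D3(BJ)/def2-SVP within 0.9 kcal/mol of its barrier at B3LYP/def2-SVP plus the class's median: eight of ten or more of the counted steps lay inside. If nothing is added, this step's barrier at B3LYP/def2-SVP is 0.1 kcal/mol off the one at B3LYP-D3(BJ)/def2-SVP; with the median added the sum reads 69.7 kcal/mol and misses by 0.7 kcal/mol: within the allowance; for this one step adding the median widens the miss. The 125 steps counted include this step.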